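In `C[C:7](=O)[C@H:4](C)[C:5](O)=[CH2:2]`, C4 carries a hydrogen and a methyl group and is a stereocentre as drawn. Its two other neighbours are C7, the carbonyl carbon of an acetyl group, and C5, which bears a hydroxyl group and is double-bonded to the methylene end C2.

What has changed in `C[C:7](=O)[CH2:2]/[C:5](O)=[CH:4]\C`? The acetyl group now stands on C2, which has become a methylene group between C7 and C5. C5 still bears its hydroxyl group and is double-bonded to C4, and C4 has kept its methyl group and one hydrogen. So the acetyl group has moved from one end of the three-carbon unit to the other: C7-C2 forms and C4-C7 breaks, while C4-C5 rises to a double bond and C5-C2 drops to a single bond.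

What shape do the reacting atoms take at the saddle point? In the optimised structure, C2, C4, C5 and C7 form a ring of four atoms. That saddle point and the minima on both sides were optimised at B3LYP-D3(BJ)/def2-SVP, and every other level here is a single point on those geometries.

How high is the barrier at the level of the geometries, and what separates the two ends of the path? The level is B3LYP-D3(BJ)/def2-SVP in the gas phase and the energies are given in electronic energy, unless something else is named; a barrier is counted from the minimum at the reactant end of the path. The move of the acetyl group has a 55.2 kcal/mol barrier in electronic energy above the minimum at the reactant end of the path at B3LYP-D3(BJ)/def2-SVP in the gas phase. The same path has a 2.2 kcal/mol reaction energy in electronic energy between the minima at the two ends of the path at B3LYP-D3(BJ)/def2-SVP in the gas phase.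

What does M06-2X/def2-TZVP make of the same saddle point? A single point on these geometries gives a 58.1 kcal/mol barrier in electronic energy above the minimum at the reactant end of the path at M06-2X/def2-TZVP//B3LYP-D3(BJ)/def2-SVP in the gas phase. Going from B3LYP-D3(BJ)/def2-SVP to M06-2X/def2-TZVP//B3LYP-D3(BJ)/def2-SVP, in electronic energy in the gas phase, raises the barrier, counted from the minimum at the reactant end of the path, by 2.8 kcal/mol. The two ends of the path come out with a 2.4 kcal/mol reaction energy in electronic energy between the minima at the two ends of the path at M06-2X/def2-TZVP//B3LYP-D3(BJ)/def2-SVP in the gas phase.

And ωB97M-V/def2-TZVP, on the same structures? The saddle point now stands at a 59.2 kcal/mol barrier in electronic energy above the minimum at the reactant end of the path at ωB97M-V/def2-TZVP//B3LYP-D3(BJ)/def2-SVP in the gas phase. For the two ends, the calculation has a 2.6 kcal/mol reaction energy in electronic energy between the minima at the two ends of the path at ωB97M-V/def2-TZVP//B3LYP-D3(BJ)/def2-SVP in the gas phase. Going from B3LYP-D3(BJ)/def2-SVP to ωB97M-V/def2-TZVP//B3LYP-D3(BJ)/def2-SVP, in electronic energy in the gas phase, raises the barrier, counted from the minimum at the reactant end of the path, by 4.0 kcal/mol.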